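`COC[C:3]([N:2](C)[CH2:7][CH:1]=[CH2:8])=[CH2:9]`

A: C9-C8 has to form and N2-C7 has to break in `COC[C:3]([N:2](C)[CH2:7][CH:1]=[CH2:8])=[CH2:9]>>COC/[C:3](=[N:2]\C)[CH2:9][CH2:8][CH:1]=[CH2:7]`.

B: Which atoms carry those two bonds as drawn?

A: C9 is the methylene end of the double bond to C3, and C3 also holds N2 and the methoxymethyl group. N2 carries a methyl group and an allyl group, whose carbons are C7, C1 and C8, with C7 on nitrogen and C8 as the methylene end of its double bond.

B: So the allyl group leaves nitrogen?

A: It does: N2-C7 breaks, and C8, the other end of the allyl group, takes up the new bond to C9.

B: What happens to the two double bonds of the left side?

A: C9-C3 drops to a single bond, and C1-C8 drops to a single bond. C3-N2 rises to a double bond, and C7-C1 rises to a double bond.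

B: What does that leave on the right side?

A: An imine. N2 keeps its methyl group and stands doubly bonded to C3, which holds the methoxymethyl group and C9. From C9 the chain runs through C8 to C1, and C7 is now the methylene end of a terminal double bond.

B: Does anything happen at the methyl group or the methoxymethyl group?

A: Every bond of theirs stays as drawn. Both structures are open chains with no formal charges.

B: And what shape do the reacting atoms take in the step itself?

A: At the saddle point the reacting atoms form a ring of six atoms, and its shape is a boat. The ring runs C9, C3, N2, C7, C1, C8 and closes through the new C9-C8 bond.

B: How high is that saddle point?

A: Each number in a solvent rests on single points at the gas-phase geometries, in electronic energy at B3LYP-D3(BJ)/def2-SVP, and is set against the gas phase; the barrier is counted from the minimum at the reactant end of the path; up to 0.5 kcal/mol counts as about the same. For this rearrangement the calculation finds a barrier of 38.1 kcal/mol in the gas phase.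

B: In acetonitrile the conductor-like model lowers the barrier by 0.1 kcal/mol and SMD lowers it by 0.2 kcal/mol: both count as about the same as in the gas phase.

A: In toluene the conductor-like model leaves the barrier unchanged to the tenth of a kcal/mol and SMD lowers it by 0.1 kcal/mol: both count as about the same as in the gas phase.

B: Between the two solvents in the conductor-like model the barrier differs by 0.1 kcal/mol, which counts as about the same.

A: Charges are IAO charges. The labelled atoms are C9, C3, N2, C7, C1 and C8 as drawn: C9-C8 forms, N2-C7 breaks, C3-N2 and C7-C1 rise to double bonds, and C9-C3 and C1-C8 drop to single bonds.

B: At the transition state the labelled atoms bear about as much charge, signs aside, as at the reactant end of the path.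

A: Take 100 steps computed alike whose labelled atoms bear about as much charge, signs aside, at the transition state: acetonitrile in the conductor-like model lowers the barrier in 48 of them, leaves it about the same in 35 and raises it in 17; this step is among the 35 with about the same barrier; in SMD acetonitrile leaves this step's barrier about the same.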